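Let us start on the left of the board with `COC(=O)[N-:2]/[N+:8](C)=[N:3]/C`. The terminal nitrogen N2 carries the methoxycarbonyl group and the formal negative charge. The central nitrogen N8 carries a methyl group and the formal positive charge. The other terminal nitrogen, N3, carries a methyl group and is joined to N8 by a double bond. Its partner is `FC(F)(F)[C:1]#[CH:6]`, where C1 bears the trifluoromethyl group and C6 bears a hydrogen.

On the right we draw `COC(=O)[N:2]1[N:8](C)[N:3](C)[CH:6]=[C:1]1C(F)(F)F`. N3 is now bonded to C6 and N2 to C1, so a five-membered ring closes. The new bonds are N3-C6 and N2-C1. N3-N8 drops to a single bond, and C6-C1, a triple bond on the left, stands as a double bond on the right. The step drawn here, read from left to right, is a 1,3-dipolar cycloaddition of an azimine to an alkyne.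

At the saddle point the reacting atoms form a ring of five atoms. That saddle point and the minima on both sides are optimised at B3LYP-D3(BJ)/def2-SVP, and every other level we name is a single point on those geometries. Two questions now stand on the board. How high does the saddle point lie above the separated molecules? And how far does that number differ from level to level on these structures?

We need a convention for the numbers: what follows is electronic energy at B3LYP-D3(BJ)/def2-SVP in the gas phase wherever nothing else is named, with each barrier counted from the separated molecules.

We start with the shifts and take the names in turn. The opening name keeps the basis set and swaps the functional: set against B3LYP-D3(BJ)/def2-SVP, PBE0-D3(BJ)/def2-SVP//B3LYP-D3(BJ)/def2-SVP moves the barrier, counted from the separated molecules, by 1.0 kcal/mol, which counts as about the same, both in electronic energy in the gas phase. The next name carries a different basis set: set against B3LYP-D3(BJ)/def2-SVP, PBE0-D3(BJ)/def2-TZVP//B3LYP-D3(BJ)/def2-SVP raises the barrier, counted from the separated molecules, by 4.6 kcal/mol, both in electronic energy in the gas phase. Two other functionals remain on our list. The third name returns to the opening basis set: set against B3LYP-D3(BJ)/def2-SVP, ωB97X-D/def2-SVP//B3LYP-D3(BJ)/def2-SVP raises the barrier, counted from the separated molecules, by 3.1 kcal/mol, both in electronic energy in the gas phase. The fourth name brings a new functional and a new basis set: set against B3LYP-D3(BJ)/def2-SVP, M06-2X/6-311+G(d,p)//B3LYP-D3(BJ)/def2-SVP raises the barrier, counted from the separated molecules, by 4.6 kcal/mol, both in electronic energy in the gas phase.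

Now we write the barriers themselves beside those names, in the same order. Our reference is a barrier in electronic energy above the separated molecules at B3LYP-D3(BJ)/def2-SVP in the gas phase that comes to 3.8 kcal/mol. The opening name carries a barrier in electronic energy above the separated molecules at PBE0-D3(BJ)/def2-SVP//B3LYP-D3(BJ)/def2-SVP in the gas phase that comes to 2.9 kcal/mol. Beside the second name we write a barrier in electronic energy above the separated molecules at PBE0-D3(BJ)/def2-TZVP//B3LYP-D3(BJ)/def2-SVP in the gas phase that comes to 8.5 kcal/mol. The third name has a barrier in electronic energy above the separated molecules at ωB97X-D/def2-SVP//B3LYP-D3(BJ)/def2-SVP in the gas phase that comes to 7.0 kcal/mol. The fourth entry is a barrier in electronic energy above the separated molecules at M06-2X/6-311+G(d,p)//B3LYP-D3(BJ)/def2-SVP in the gas phase that comes to 8.5 kcal/mol.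

That leaves the far side of the saddle point, the closed ring against the two separate starting molecules. Our reference entry here is a -68.8 kcal/mol reaction energy in electronic energy between the separate, relaxed molecules of the two sides at B3LYP-D3(BJ)/def2-SVP in the gas phase. Under the opening name we note a -77.3 kcal/mol reaction energy in electronic energy between the separate, relaxed molecules of the two sides at PBE0-D3(BJ)/def2-SVP//B3LYP-D3(BJ)/def2-SVP in the gas phase. The second name carries a -67.2 kcal/mol reaction energy in electronic energy between the separate, relaxed molecules of the two sides at PBE0-D3(BJ)/def2-TZVP//B3LYP-D3(BJ)/def2-SVP in the gas phase. The third name has a -75.8 kcal/mol reaction energy in electronic energy between the separate, relaxed molecules of the two sides at ωB97X-D/def2-SVP//B3LYP-D3(BJ)/def2-SVP in the gas phase. The board closes with a -67.3 kcal/mol reaction energy in electronic energy between the separate, relaxed molecules of the two sides at M06-2X/6-311+G(d,p)//B3LYP-D3(BJ)/def2-SVP in the gas phase.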